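`Fc1c(F)c(F)c([C:6]2=[C:7](Cl)[C:4](=[O:5])[C:3](=[O:2])[O:10]2)c(F)c1F>>[O+:2]#[C-:3].Fc1c(F)c(F)c([C:6](=[O:10])[C:7](Cl)=[C:4]=[O:5])c(F)c1F`

`CC(=O)c1ccc([C:6]2=[C:7](Cl)[C:4](=[O:5])[C:3](=[O:2])[O:10]2)cc1>>CC(=O)c1ccc([C:6]([C:7](Cl)=[C:4]=[O:5])=[O:10])cc1.[C-:3]#[O+:2]`

Taken from left to right as drawn, the one reaction is a loss of carbon monoxide from a furan-2,3-dione to an alpha-oxoketene and so is the other.

One group separates the two structures: the pentafluorophenyl member carries a pentafluorophenyl group on C6, and the 4-acetylphenyl member carries a 4-acetylphenyl group there. The left-hand side of each reaction is a single molecule, a five-membered ring of C6, C7, C4, C3 and O10, with chlorine on C7, O5 on C4 and O2 on C3. The right-hand side is two molecules: carbon monoxide, made up of C3 and O2, and an open chain in which C6 bears O10 and C7 bears chlorine and C4, with O5 at the end of the chain.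

Two bonds are gone in both members: O10-C3 is lost and C3-C4 is lost, which opens the ring. The right-hand side joins no pair of atoms that is unbonded on the left; its new bonds are new in multiplicity. O10-C6 rises to a double bond, C4-C7 rises to a double bond, and C7-C6 drops to a single bond. C3-O2, double on the left, is drawn triple on the right.

On both sides the changed group is bonded to C6 through a ring carbon, and so it stands directly on an atom whose bonds change. In the pentafluorophenyl member, each of the other five ring carbons of the group bears a fluorine. In the 4-acetylphenyl member, the acetyl group stands on the ring carbon opposite the one bonded to C6, further off from the changing bonds.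

Which member has the lower, that is the more negative, reaction energy is said only for differences above 1.0 kcal/mol; the same structures, optimised at B3LYP-D3(BJ)/def2-SVP, are used for both kinds of energy, and the harmonic frequencies come from that level; the four reaction energies are computed at B3LYP-D3(BJ)/def2-SVP for the gas phase; for both members the reaction energy is taken between the separate, relaxed molecules of the two sides, right-hand side less left-hand side; in the zero-point-corrected energy each molecule's electronic energy is raised by the zero-point energy of its harmonic vibrations.

In electronic energy, 24.6 kcal/mol is computed as the reaction energy of the pentafluorophenyl member, 28.8 kcal/mol as that of the 4-acetylphenyl member; the difference comes to 4.2 kcal/mol, and the lower value belongs to the pentafluorophenyl member.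

Taken in the zero-point-corrected energy, the reaction energy is 20.5 kcal/mol in the pentafluorophenyl member's case and 24.6 kcal/mol in the 4-acetylphenyl member's: a difference of 4.1 kcal/mol, and the pentafluorophenyl member lies lower.

Run the 4-acetylphenyl member's reaction forwards and the pentafluorophenyl member's backwards, on paper: the energy of that exchange is the 4-acetylphenyl member's reaction energy less the pentafluorophenyl member's.

Between electronic energy and the zero-point-corrected energy the shifts in reaction energy are -4.1 kcal/mol for the pentafluorophenyl member, -4.2 kcal/mol for the 4-acetylphenyl member; with its sign, the difference is +4.2 kcal/mol before and +4.1 kcal/mol after the change, 0.1 kcal/mol apart.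

From 235 reactions of this class 341 pairs were formed and counted: by size, reaction energies shift by 4.3 kcal/mol in the median and differences change by 0.1 kcal/mol; eight in ten differences change by no more than 0.2 kcal/mol; ranking is possible in electronic energy for 196 pairs: in the zero-point-corrected energy the ranking comes out the same in 193, opposite in none, too close to call in 3; that count includes this pair.

On a further pair from this class, take the difference as it stands in electronic energy and use that value in the zero-point-corrected energy: eight pairs out of ten stay within 0.2 kcal/mol; the ranking is kept in 193 of 196 ranked pairs; the 0.1 kcal/mol of a difference compares with 4.3 kcal/mol for a reaction energy on its own: at least double; whether the harmonic treatment is right in itself, these counts do not say.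

This pair's own difference changes by 0.1 kcal/mol between the two settings, within the rule's 0.2 kcal/mol; the pentafluorophenyl member stays the lower member, in electronic energy and in the zero-point-corrected energy.

How often such an estimate holds was counted on some computed cases of the class; for further cases it may hold less often.

On the same geometries the more reliable ωB97M-V/def2-TZVP gives electronic reaction energies of +17.1 kcal/mol for the pentafluorophenyl member and +20.1 kcal/mol for the 4-acetylphenyl member.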